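What happens to the barrier of this step when its energy is computed a second way, and what does that tell me about a next step of its kind?

Good question, and the drawing is the place to begin: take what sits on and next to the reacting atoms in this step, `OCCC1C[O:4][CH2:1]1>>[H][H].OCC[C@@H]1C[O+:4]=[C-:1]1`.

The steps of its class are taken from two public data sets and computed anew: those in which the same pattern of bonds between the same elements forms, breaks and changes in order.

The reactant, `OCCC1C[O:4][CH2:1]1`, is an oxetane, a saturated four-membered ring of one oxygen and three carbons. Across the ring from the oxygen stands the carbon that carries the side chain, a two-carbon chain ending in a hydroxyl group. C1 is a methylene carbon of the ring, and it bears H1a and H1b. Its neighbours in the ring are O4 and the carbon with the side chain. O4 bears no substituent: its two bonds are both ring bonds, one to C1 and one to the second ring methylene, which carries no label. The hydroxyl group stands at the end of the chain, and its oxygen carries no label either.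

Now the changes. Both hydrogens leave the same carbon. C1-H1b breaks and C1-H1a breaks, and H1b-H1a forms in the same step, which gives a molecule of dihydrogen, `[H][H]`. At the saddle point, three of the four named atoms form a ring, and a bond that changes lies outside it. The other product, `OCC[C@H]1[C-:1]=[O+:4]C1`, keeps its four-membered ring and its side chain. What is new in it: C1 bears no hydrogen and a formal negative charge, O4 bears a formal positive charge, and C1-O4 rises to a double bond.

On geometries from B3LYP-D3(BJ)/def2-SVP throughout: electronic energies in the gas phase, with barriers from the minimum at the reactant end of the path.

-2.8 kcal/mol: by so much this step's barrier moves from M06-2X/def2-TZVP, 92.3 kcal/mol, to ωB97M-V/def2-TZVP, 89.5 kcal/mol.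

In its class, 75 steps computed alike, the same change comes to -2.8 kcal/mol in the median and to between -3.0 kcal/mol and -2.5 kcal/mol in eight of ten: this step lies inside that span.

A next step of this class computed alike: its barrier at M06-2X/def2-TZVP plus the class's median, give or take 0.3 kcal/mol, is what to expect at ωB97M-V/def2-TZVP: it held in eight of ten or more of these steps.

For this step the sum is 89.5 kcal/mol and the barrier at ωB97M-V/def2-TZVP 89.5 kcal/mol: 0.0 kcal/mol apart, within the allowance; without the median added the miss is 2.8 kcal/mol; this step is one of the 75 steps counted.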